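In `Cl[C:9]#[CH:4].Cl[B:7](Cl)[Cl:5]>>Cl/[C:9](=[CH:4]/[B:7](Cl)Cl)[Cl:5]`, two bonds have to be made and one broken: C4-B7 forms, C9-Cl5 forms, and B7-Cl5 breaks. Read off the drawing, Cl5 moves from boron to C9, while C4 keeps its hydrogen and takes up B7, and boron retains two chlorines. C4-C9 is drawn triple on the left and double on the right. As drawn, from left to right, this step is a haloboration of an alkyne, boron and the halogen adding to one side over four centres.

A sceptic wants two things settled here. How high does the saddle point of this step stand? And when someone quotes "the barrier", which quantity is being quoted, given that one saddle point carries several numbers? Terms have to be fixed for any comparison. What follows is electronic energy at ωB97M-V/def2-TZVP on geometries from B3LYP-D3(BJ)/def2-SVP in the gas phase wherever nothing else is named, with each barrier counted from the separated molecules.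

On those terms the saddle point stands at a 17.2 kcal/mol barrier in electronic energy above the separated molecules at ωB97M-V/def2-TZVP//B3LYP-D3(BJ)/def2-SVP in the gas phase. That is the bare figure: what does the vibrational ground state do to it? The calculation places the saddle point at a 17.6 kcal/mol barrier in electronic energy with zero-point energy above the separated molecules at ωB97M-V/def2-TZVP//B3LYP-D3(BJ)/def2-SVP in the gas phase. Seen as a shift, going from electronic energy to electronic energy with zero-point energy at B3LYP-D3(BJ)/def2-SVP in the gas phase moves the barrier, counted from the separated molecules, by 0.4 kcal/mol, which counts as about the same. The next thing to ask about is enthalpy. Here the climb comes out as a 17.0 kcal/mol barrier in enthalpy above the separated molecules at ωB97M-V/def2-TZVP//B3LYP-D3(BJ)/def2-SVP in the gas phase. Put as a shift, going from electronic energy to enthalpy at B3LYP-D3(BJ)/def2-SVP in the gas phase moves the barrier, counted from the separated molecules, by 0.2 kcal/mol, which counts as about the same.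

The next term needs a definition. The free energy of activation is the difference in Gibbs energy between the saddle point and the reactants in their standard state, the quantity that transition state theory places in the exponent of the rate constant. What does it come to for this pair of molecules? The answer is a 27.6 kcal/mol barrier in free energy (harmonic, 1 atm) above the separated molecules at ωB97M-V/def2-TZVP//B3LYP-D3(BJ)/def2-SVP in the gas phase. Counted as a shift, going from electronic energy to free energy (harmonic, 1 atm) at B3LYP-D3(BJ)/def2-SVP in the gas phase raises the barrier, counted from the separated molecules, by 10.4 kcal/mol.

A careful reader asks next how the soft vibrations were handled. The figure for that treatment is a 27.9 kcal/mol barrier in free energy (low modes after Grimme, 1 atm) above the separated molecules at ωB97M-V/def2-TZVP//B3LYP-D3(BJ)/def2-SVP in the gas phase. As a shift, going from electronic energy to free energy (low modes after Grimme, 1 atm) at B3LYP-D3(BJ)/def2-SVP in the gas phase raises the barrier, counted from the separated molecules, by 10.7 kcal/mol. And how much hangs on the choice of standard state? With harmonic modes, the calculation arrives at a 25.7 kcal/mol barrier in free energy (harmonic, 1 M) above the separated molecules at ωB97M-V/def2-TZVP//B3LYP-D3(BJ)/def2-SVP in the gas phase. With the low modes treated after Grimme, the climb stands at a 26.0 kcal/mol barrier in free energy (low modes after Grimme, 1 M) above the separated molecules at ωB97M-V/def2-TZVP//B3LYP-D3(BJ)/def2-SVP in the gas phase.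

Where does the step lead? The path ends with a reaction energy of -21.0 kcal/mol in electronic energy between the minima at the two ends of the path at ωB97M-V/def2-TZVP//B3LYP-D3(BJ)/def2-SVP in the gas phase. The same path shows a reaction energy of -23.0 kcal/mol in electronic energy between the minima at the two ends of the path at B3LYP-D3(BJ)/def2-SVP in the gas phase.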